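`C1CC12[CH:3]=[CH:4][CH:7]=[CH:6]2.FC(F)[CH:1]=[O:2]`

The ring in which the bonds change at the saddle point holds six reacting atoms, C3, C4, C7, C6, O2 and C1, and the step as drawn is `C1CC12[CH:3]=[CH:4][CH:7]=[CH:6]2.FC(F)[CH:1]=[O:2]>>FC(F)[C@H:1]1[C@H:3]2C3(CC3)[C@H:6]([CH:7]=[CH:4]2)[O:2]1`. As drawn, from left to right, this step is a hetero-Diels-Alder reaction of a diene with a heterodienophile.

The hydrocarbon is a five-membered carbon ring with double bonds between C3 and C4 and between C7 and C6. Its fifth ring carbon, joined to both C3 and C6, also belongs to a three-membered ring. The other molecule is an aldehyde: C1 carries the difluoromethyl group and a double bond to O2. Two bonds form, C3-C1 and C6-O2. C1-O2 drops to a single bond, C3-C4 drops to a single bond and C7-C6 drops to a single bond, while C4-C7 rises to a double bond. In the product C1 is bonded to C3, O2 is bonded to C6, and the shared ring carbon links C3 and C6. The transition state is exo, with difluoromethyl as the reference group.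

The saddle point and the minima on both sides were optimised at B3LYP-D3(BJ)/def2-SVP, and each other level named here is a single point on those structures. What does the dispersion term do to the barrier? What does a change of basis set do, and what does each further change of level do? How high is the barrier at each level, and what is the reaction energy? For the energies, here the level is B3LYP-D3(BJ)/def2-SVP in the gas phase, energies are told in electronic energy and a barrier is measured from the separated molecules, save where something else is named.

The dispersion term comes up for inspection at the outset: at B3LYP-D3(BJ)/def2-SVP, in electronic energy, the D3(BJ) dispersion term lowers the barrier, counted from the separated molecules, by 7.6 kcal/mol. A change of basis set comes next: going from B3LYP-D3(BJ)/def2-SVP to B3LYP-D3(BJ)/6-31G(d)//B3LYP-D3(BJ)/def2-SVP, in electronic energy in the gas phase, moves the barrier, counted from the separated molecules, by 0.8 kcal/mol: the two values count as about the same. Then functional and basis set change at once: going from B3LYP-D3(BJ)/def2-SVP to M06-2X/6-311+G(d,p)//B3LYP-D3(BJ)/def2-SVP, in electronic energy in the gas phase, raises the barrier, counted from the separated molecules, by 3.7 kcal/mol. The remaining level keeps the basis set of the optimisation and changes the functional: going from B3LYP-D3(BJ)/def2-SVP to ωB97X-D/def2-SVP//B3LYP-D3(BJ)/def2-SVP, in electronic energy in the gas phase, raises the barrier, counted from the separated molecules, by 2.3 kcal/mol.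

The barriers themselves now stand in the same order of levels. The calculation starts from a 12.6 kcal/mol barrier in electronic energy above the separated molecules at B3LYP-D3(BJ)/def2-SVP in the gas phase. Leaving out the dispersion term gives a 20.2 kcal/mol barrier in electronic energy above the separated molecules at B3LYP/def2-SVP//B3LYP-D3(BJ)/def2-SVP in the gas phase. The single point with the other basis set gives an 11.8 kcal/mol barrier in electronic energy above the separated molecules at B3LYP-D3(BJ)/6-31G(d)//B3LYP-D3(BJ)/def2-SVP in the gas phase. The next single point comes to a 16.3 kcal/mol barrier in electronic energy above the separated molecules at M06-2X/6-311+G(d,p)//B3LYP-D3(BJ)/def2-SVP in the gas phase. The remaining single point yields a 14.9 kcal/mol barrier in electronic energy above the separated molecules at ωB97X-D/def2-SVP//B3LYP-D3(BJ)/def2-SVP in the gas phase.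

Now the two ends of the step, taken through the levels in the same order. The optimisation level assigns the step a reaction energy that comes to -12.6 kcal/mol in electronic energy between the separate, relaxed molecules of the two sides at B3LYP-D3(BJ)/def2-SVP in the gas phase. Leaving out the dispersion term, the step has a reaction energy that comes to -5.5 kcal/mol in electronic energy between the separate, relaxed molecules of the two sides at B3LYP/def2-SVP//B3LYP-D3(BJ)/def2-SVP in the gas phase. The single point with the other basis set assigns a reaction energy that comes to -12.8 kcal/mol in electronic energy between the separate, relaxed molecules of the two sides at B3LYP-D3(BJ)/6-31G(d)//B3LYP-D3(BJ)/def2-SVP in the gas phase. The next single point has a reaction energy that comes to -14.7 kcal/mol in electronic energy between the separate, relaxed molecules of the two sides at M06-2X/6-311+G(d,p)//B3LYP-D3(BJ)/def2-SVP in the gas phase. The remaining single point closes the series with a reaction energy that comes to -18.2 kcal/mol in electronic energy between the separate, relaxed molecules of the two sides at ωB97X-D/def2-SVP//B3LYP-D3(BJ)/def2-SVP in the gas phase.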